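What is the barrier of the step `CC(C)(C)[N+:7](=[CH2:5])[O-:1].O=C[CH:6]=[CH2:9]>>CC(C)(C)[N:7]1[CH2:5][CH2:9][C@@H:6](C=O)[O:1]1`, how long are its two forming bonds at the transition state, and is that transition state early?

The forecaster could see the structures and the bonds that change, along with the level and the medium, and it could see no number from the calculation. The step drawn here, read from left to right, is a 1,3-dipolar cycloaddition of a nitrone to an alkene. Partner A is `[CH2:5]=[N+:7]([O-:1])C(C)(C)C`, which bears O1, C5 and N7, and partner B is `[CH2:9]=[CH:6]C=O`, which bears C6 and C9.

The drawing gives the following. In partner A, N7 carries a tert-butyl group and is doubly bonded to the methylene carbon C5, and O1 sits on N7 with the negative formal charge. In partner B, C6 carries the formyl group and C9 is the terminal methylene carbon. C5-C9 and O1-C6 are the two bonds that form, and C5-N7 and C9-C6 each drop to a single bond. A ring of five atoms closes through O1, N7, C5, C9 and C6, and the formyl group ends up on the ring carbon next to O1.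

The forecaster reasoned that O1 should be the more nucleophilic end of partner A. It reasoned that C9 should be the electrophilic end of partner B. The forecaster concluded that C5-C9 should be the more developed bond, with O1-C6 lagging behind. The forecaster argued that the formyl group conjugated with the double bond should lower the acceptor orbital of partner B and speed the addition. The forecaster pictured both bonds forming unevenly in one event, and it inferred a barrier height from that picture. The forecaster expected a shorter distance for C5-C9 because that bond should be more developed. It expected a noticeably longer distance for O1-C6, where the oxygen attack on the substituted carbon should lag. The forecaster judged that the transition state should be early since both forming bonds should remain long and the reactants should stay near their starting geometries.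

Now the calculation. Energies are given in electronic energy at ωB97M-V/def2-TZVP//B3LYP-D3(BJ)/def2-SVP in the gas phase and a barrier is counted from the separated molecules, unless something else is named. The calculation gives a barrier of 8.0 kcal/mol at ωB97M-V/def2-TZVP//B3LYP-D3(BJ)/def2-SVP in the gas phase, in electronic energy, above the separated molecules. The blind forecast of 12.5 kcal/mol for the barrier in electronic energy above the separated molecules at ωB97M-V/def2-TZVP//B3LYP-D3(BJ)/def2-SVP in the gas phase came out 4.5 kcal/mol too high. The full path closes with a reaction energy of -33.7 kcal/mol at ωB97M-V/def2-TZVP//B3LYP-D3(BJ)/def2-SVP in the gas phase, in electronic energy, between the separate, relaxed molecules of the two sides. The path has a single stage.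

Next come the distances. For the carbon-carbon bond, the optimised structures have a C5-C9 distance of 1.54 Å at the product end of the path and a C5-C9 distance of 1.99 Å at the transition state. The forecast of 2.20 Å for C5-C9 came out 0.21 Å too long. For the carbon-oxygen bond, they have an O1-C6 distance of 1.43 Å at the product end of the path and an O1-C6 distance of 2.38 Å at the transition state. The forecast of 2.40 Å for O1-C6 came out 0.02 Å too long, which counts as a hit.

The remaining question is how far the bonds have come at the saddle point, and for that the bond orders are of Wiberg's kind, in the IAO basis and the charges are IAO charges, at B3LYP-D3(BJ)/def2-SVP. On the charge carried across, partner A has given up 0.11 e of charge at the transition state, and partner B has taken up 0.11 e of charge at the transition state. The two new bonds show a bond order of 0.50 for C5-C9 at the transition state and a bond order of 0.24 for O1-C6. Alongside them stand a bond order of 1.31 for C5-N7, a bond order of 1.44 for C9-C6 and a bond order of 1.29 for N7-O1. In terms of progress, C5-C9 stands at 49% of its change in bond order, and O1-C6 stands at 24% of its change in bond order. The two forming bonds have made 37% of their change in bond order on average, with a synchronicity of 0.65 at the transition state. The blind forecast that the transition state would be early holds: the saddle point is early.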